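Bonds to make in `O=[C:4]=[C:7](F)F.C[C:3]#[C:1]C(F)F>>C[C:3]1=[C:1](C(F)F)[C:7](F)(F)[C:4]1=O`: C7-C1 and C4-C3. Nothing drawn breaks outright: C7-C4 drops to a single bond, and C3-C1, a triple bond in the alkyne, stands as the ring double bond in the product. C7 carries the two fluorines and C4 the oxygen; C3 carries the methyl group and C1 the difluoromethyl group. So the difluoro carbon ends up joined to the carbon bearing the difluoromethyl group, and the carbonyl carbon to the carbon bearing the methyl group. The product is a four-membered ring holding a ketone and a carbon-carbon double bond. As drawn, from left to right, this step is a [2+2] cycloaddition of a ketene with an alkyne to a cyclobutenone.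

The saddle point and the minima on both sides were optimised at B3LYP-D3(BJ)/def2-SVP in the gas phase; the other two levels in these notes are single points on those structures. Open questions: how high is the barrier, what is the energy change over the whole step, and how far do these numbers differ from level to level? What follows is electronic energy at B3LYP-D3(BJ)/def2-SVP in the gas phase, with each barrier counted from the complex of the two partners, wherever nothing else is named. The climb to the saddle point comes out as a 10.9 kcal/mol barrier at B3LYP-D3(BJ)/def2-SVP in the gas phase, in electronic energy, above the complex of the two partners. For the whole step, the calculation gives a -67.6 kcal/mol reaction energy at B3LYP-D3(BJ)/def2-SVP in the gas phase, in electronic energy, between the minima at the two ends of the path.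

Now the next level, on those same geometries. How high is the barrier there? The climb comes out as a 7.4 kcal/mol barrier at PBE0-D3(BJ)/def2-TZVP//B3LYP-D3(BJ)/def2-SVP in the gas phase, in electronic energy, above the complex of the two partners. And the whole step? Here it comes with a -74.5 kcal/mol reaction energy at PBE0-D3(BJ)/def2-TZVP//B3LYP-D3(BJ)/def2-SVP in the gas phase, in electronic energy, between the minima at the two ends of the path. Which way does the barrier shift, and by how much? In electronic energy in the gas phase, the change from B3LYP-D3(BJ)/def2-SVP to PBE0-D3(BJ)/def2-TZVP//B3LYP-D3(BJ)/def2-SVP lowers the barrier, counted from the complex of the two partners, by 3.5 kcal/mol.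

One more to note down, again on the same geometries. The climb now comes out as a 13.1 kcal/mol barrier at ωB97X-D/6-311+G(d,p)//B3LYP-D3(BJ)/def2-SVP in the gas phase, in electronic energy, above the complex of the two partners. The whole step carries a -71.8 kcal/mol reaction energy at ωB97X-D/6-311+G(d,p)//B3LYP-D3(BJ)/def2-SVP in the gas phase, in electronic energy, between the minima at the two ends of the path. Same question for the shift against the starting level: in electronic energy in the gas phase, the change from B3LYP-D3(BJ)/def2-SVP to ωB97X-D/6-311+G(d,p)//B3LYP-D3(BJ)/def2-SVP raises the barrier, counted from the complex of the two partners, by 2.2 kcal/mol.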